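`C[N+:4](=[CH2:6])[N-:9]C(=O)C(F)(F)F.C[C:1]#[C:3]c1ccco1`

Two bonds have to be made, C6-C3 and N9-C1, in `C[N+:4](=[CH2:6])[N-:9]C(=O)C(F)(F)F.C[C:1]#[C:3]c1ccco1>>C[N:4]1[CH2:6][C:3](c2ccco2)=[C:1](C)[N:9]1C(=O)C(F)(F)F`. C6-N4 drops to a single bond. C3-C1, drawn triple on the left, is drawn double on the right. N4 carries a formal positive charge and N9 a formal negative charge in the reactant `[CH2:6]=[N+:4](C)[N-:9]C(=O)C(F)(F)F`, and both atoms are neutral in the product `C[C:1]1=[C:3](c2ccco2)[CH2:6][N:4](C)[N:9]1C(=O)C(F)(F)F`. That product holds a five-membered ring. The methyl group stays on C1, the furan ring on C3 and the trifluoroacetyl group on N9. The step drawn here, read from left to right, is a 1,3-dipolar cycloaddition of an azomethine imine to an alkyne.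

The saddle point and the minima on both sides were optimised at B3LYP-D3(BJ)/def2-SVP, and every other level in this discussion is a single point on those structures. How high does the barrier stand at each level, and what reaction energy comes with it? How far does each barrier differ from the one at the level of the optimisation?

Unless the sentence names something else, read every energy as electronic energy at B3LYP-D3(BJ)/def2-SVP in the gas phase and every barrier as measured from the separated molecules. For the optimised structures themselves, the calculation gives a barrier of 4.6 kcal/mol at B3LYP-D3(BJ)/def2-SVP in the gas phase, in electronic energy, above the separated molecules. The step as drawn comes with a -61.5 kcal/mol reaction energy at B3LYP-D3(BJ)/def2-SVP in the gas phase, in electronic energy, between the separate, relaxed molecules of the two sides.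

The single points can now be taken one after another. The same structures yield a barrier of 13.2 kcal/mol at B3LYP/6-31G(d)//B3LYP-D3(BJ)/def2-SVP in the gas phase, in electronic energy, above the separated molecules. Beside it stands a -51.4 kcal/mol reaction energy at B3LYP/6-31G(d)//B3LYP-D3(BJ)/def2-SVP in the gas phase, in electronic energy, between the separate, relaxed molecules of the two sides. In electronic energy in the gas phase, the change from B3LYP-D3(BJ)/def2-SVP to B3LYP/6-31G(d)//B3LYP-D3(BJ)/def2-SVP raises the barrier, counted from the separated molecules, by 8.6 kcal/mol.

A pair of single points comes next. The saddle point now stands at a barrier of 7.8 kcal/mol at ωB97X-D/def2-SVP//B3LYP-D3(BJ)/def2-SVP in the gas phase, in electronic energy, above the separated molecules. The two sides of the step are linked by a -67.5 kcal/mol reaction energy at ωB97X-D/def2-SVP//B3LYP-D3(BJ)/def2-SVP in the gas phase, in electronic energy, between the separate, relaxed molecules of the two sides. In electronic energy in the gas phase, the change from B3LYP-D3(BJ)/def2-SVP to ωB97X-D/def2-SVP//B3LYP-D3(BJ)/def2-SVP raises the barrier, counted from the separated molecules, by 3.2 kcal/mol. The second of the pair brings a barrier of 10.3 kcal/mol at ωB97X-D/6-311+G(d,p)//B3LYP-D3(BJ)/def2-SVP in the gas phase, in electronic energy, above the separated molecules. With it goes a -60.0 kcal/mol reaction energy at ωB97X-D/6-311+G(d,p)//B3LYP-D3(BJ)/def2-SVP in the gas phase, in electronic energy, between the separate, relaxed molecules of the two sides. In electronic energy in the gas phase, the change from B3LYP-D3(BJ)/def2-SVP to ωB97X-D/6-311+G(d,p)//B3LYP-D3(BJ)/def2-SVP raises the barrier, counted from the separated molecules, by 5.7 kcal/mol.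

The last pair of single points remains. On these structures the computed figure is a barrier of 9.3 kcal/mol at M06-2X/6-311+G(d,p)//B3LYP-D3(BJ)/def2-SVP in the gas phase, in electronic energy, above the separated molecules. The step carries a -58.1 kcal/mol reaction energy at M06-2X/6-311+G(d,p)//B3LYP-D3(BJ)/def2-SVP in the gas phase, in electronic energy, between the separate, relaxed molecules of the two sides. In electronic energy in the gas phase, the change from B3LYP-D3(BJ)/def2-SVP to M06-2X/6-311+G(d,p)//B3LYP-D3(BJ)/def2-SVP raises the barrier, counted from the separated molecules, by 4.7 kcal/mol. The remaining single point returns a barrier of 11.7 kcal/mol at M06-2X/def2-TZVP//B3LYP-D3(BJ)/def2-SVP in the gas phase, in electronic energy, above the separated molecules. Its counterpart for the whole step is a -55.6 kcal/mol reaction energy at M06-2X/def2-TZVP//B3LYP-D3(BJ)/def2-SVP in the gas phase, in electronic energy, between the separate, relaxed molecules of the two sides. In electronic energy in the gas phase, the change from B3LYP-D3(BJ)/def2-SVP to M06-2X/def2-TZVP//B3LYP-D3(BJ)/def2-SVP raises the barrier, counted from the separated molecules, by 7.1 kcal/mol.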